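Start with what sits on the reacting atoms in `F[C:9][F:8].CC[C:6]#[C:2]C[Si](C)(C)C>>CC[C:6]1=[C:2](C[Si](C)(C)C)[C@:9]1(F)[F:8]`. As drawn, from left to right, this step is an addition of a singlet carbene to an alkyne (a cyclopropene forms). What does each molecule bring? On the left stands `F[C:9][F:8]`, a single carbon, C9, carrying two fluorine atoms, one of them F8. How many bonds does C9 hold on this side? Two, both to fluorine. Beside it stands the alkyne `CC[C:6]#[C:2]C[Si](C)(C)C`, whose triple bond joins C6 and C2. Which groups flank that triple bond? You find an ethyl group on C6. On C2 you find a methylene group that leads on to a silicon atom, and that silicon carries three methyl groups. And the right side? There stands one molecule, `CC[C:6]1=[C:2](C[Si](C)(C)C)[C:9]1(F)[F:8]`, a cyclopropene whose three-membered ring holds a double bond. What is new in it? C9-C6 forms and C9-C2 forms, two new bonds, both at the carbon of the carbene. Which bond is gone? None is drawn as broken. C6-C2, a triple bond on the left, stands as a double bond on the right. C9 has four bonds on this side: two to ring carbons and two to fluorine. The energies are electronic, in the gas phase; the geometries come from B3LYP-D3(BJ)/def2-SVP and stay the same at both levels; by reaction energy is meant the difference between the separate, relaxed molecules of the two sides. This step's reaction energy is -60.3 kcal/mol at B3LYP-D3(BJ)/def2-SVP and -52.1 kcal/mol at B3LYP-D3(BJ)/def2-TZVP: the reaction energy shifts by +8.2 kcal/mol. Among the 239 steps counted for this class, the median shift is +8.1 kcal/mol and eight of ten fall between +6.8 kcal/mol and +9.2 kcal/mol; this step is among those counted and lies inside that span. Given a further step of the class, the reaction energy at B3LYP-D3(BJ)/def2-TZVP is estimated as the one at B3LYP-D3(BJ)/def2-SVP plus 8.1 kcal/mol, with a margin of 1.3 kcal/mol, as far as that span reaches from the median; what the margin covers is the shift's spread among the counted steps, not the error of either level. Applied to this step, the rule turns -60.3 kcal/mol into -52.2 kcal/mol (plus 8.1 kcal/mol); at B3LYP-D3(BJ)/def2-TZVP the calculation gives -52.1 kcal/mol; the two values lie 0.1 kcal/mol apart, inside the margin.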